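Start with what sits on the reacting atoms of the azimine `C/[N:4]=[N+:8](\C)[N-:7]C(=O)OC` and the alkene `C/[CH:5]=[CH:2]\C`. The azimine is a chain of three nitrogens, and each of them carries one substituent. N7, at one end, holds a methoxycarbonyl group and is drawn with the formal negative charge. The carbonyl carbon of that group is bonded directly to N7, and it also holds a methoxy oxygen. N8, in the middle, holds a methyl group and is drawn with the formal positive charge. N4, at the other end, holds a methyl group too, and a double bond joins it to N8. The alkene has its two methyl groups drawn on the same side of the double bond. C5 and C2 each hold one methyl group and one hydrogen. Written out, the reaction is `COC(=O)[N-:7]/[N+:8](C)=[N:4]/C.C/[CH:5]=[CH:2]\C>>COC(=O)[N:7]1[N:8](C)[N:4](C)[C@H:5](C)[C@@H:2]1C`.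

As drawn, from left to right, this step is a 1,3-dipolar cycloaddition of an azimine to an alkene.

Reading the drawing across the arrow, each end of the nitrogen chain picks up one alkene carbon. Two new bonds form: N4-C5 joins the end of the chain with the methyl group to one alkene carbon, and N7-C2 joins the end with the methoxycarbonyl group to the other. N4-N8 drops to a single bond, and C5-C2 drops to a single bond. No bond breaks, and every atom of both molecules ends up in the product `COC(=O)[N:7]1[C@@H:2](C)[C@@H:5](C)[N:4](C)[N:8]1C`. That product is drawn with a ring of five atoms, made up of N7, N8, N4, C5 and C2, and the formal charges on N7 and N8 are gone. N7 keeps its methoxycarbonyl group, and N8 and N4 keep their methyl groups. C5 now has N4, C2, a methyl group and a hydrogen around it, while C2 has N7, C5, a methyl group and a hydrogen. Both carbons are drawn as stereocentres with a defined configuration. At the saddle point the reacting atoms form a ring of five atoms, and the shape of that transition state is exo.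

Counted from the complex of the two partners, the energies are electronic, at B3LYP-D3(BJ)/def2-SVP in the gas phase; how far a bond has come is measured by the share made of its change in Wiberg bond order from end to end of the path. This step's barrier is 13.8 kcal/mol and its reaction energy -31.2 kcal/mol. At the saddle point N4-C5 measures 2.13 Å (bond order 0.38) and N7-C2 measures 2.16 Å (bond order 0.33). 37%: so far, on the mean, the two forming bonds have come at the saddle point; over 45 steps of the class, computed alike, the median is 39%, and the middle eight tenths run from 35% to 41%: this step lies inside that span. Up to a reaction energy of -26.9 kcal/mol, their median, these steps make up the more downhill half, with saddle points at a median of 38%; the other half at 40%: in this class the bonds have come less far at the saddle points of the more downhill steps; this step is of the more downhill half. Its class beside two others computed alike, in the order of their median reaction energies; each gives that median and the median of how far the bonds have come at the saddle points: 165 steps of the kind a Curtius rearrangement: -47.7 kcal/mol, 35%; this step's own class, 45 steps: -26.9 kcal/mol, 39%; 54 steps of the kind an ester pyrolysis (syn elimination of an acid from a carboxylic or carbonic ester): +9.6 kcal/mol, 53%. On a next step of this step's class allow for 4 points to either side of the class's median: eight of ten or more of its steps lie within that; less far the more downhill that next step is. At the more reliable ωB97M-V/def2-TZVP the median reaction energy for the Curtius rearrangement would be about -56 kcal/mol in place of -47.7 kcal/mol.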